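`CC(=O)[c:3]1nc[cH:6][n:2][n:8]1.CC(C)C[C:1]#[CH:4]`

As drawn, an acetyl group sits on C3 of the ring on the left and a hydrogen on C6, while in the alkyne C1 bears an isobutyl group and C4 a hydrogen: `CC(=O)[c:3]1nc[cH:6][n:2][n:8]1.CC(C)C[C:1]#[CH:4]>>CC(=O)[c:3]1nc[cH:6][c:1](CC(C)C)[cH:4]1.[N:2]#[N:8]`. As drawn, from left to right, this step is a Diels-Alder reaction of a triazine or pyridazine with an alkyne in which dinitrogen leaves in the same kinetic step. From the saddle point the path followed at this level leads down to the aromatic ring and dinitrogen and passes the bicyclic adduct's geometry without stopping at a minimum. The left-hand molecule is a triazine, a six-membered ring of three nitrogens and three carbons, in which N8 and N2 are neighbours, N8 is bonded to C3 and N2 to C6. The third ring nitrogen stands between C3 and an unlabelled ring carbon, and that carbon is bonded to C6. Its partner is a terminal alkyne of six carbons, with the triple bond C4-C1 at the end of the chain. The right-hand side holds two molecules: a pyridine, a six-membered ring with one nitrogen, and dinitrogen, whose N2 and N8 are drawn with a triple bond between them. Two bonds form, C3-C4 and C6-C1, and two bonds break, C3-N8 and N2-C6. The new bond C3-C4 joins the acetyl-bearing carbon to the hydrogen-bearing end of the alkyne, and the new bond C6-C1 joins a ring carbon with a hydrogen to the isobutyl-bearing carbon. Of the six ring atoms of the pyridine, C4 and C1 belong to the alkyne on the left side, the other four to the triazine. In that ring the acetyl group stands on the carbon next to the nitrogen, and the isobutyl group on C1, the atom opposite the nitrogen. By reaction energy is meant the difference between the separate, relaxed molecules of the two sides; electronic energies in the gas phase are used throughout; both levels are run on one set of geometries, from B3LYP-D3(BJ)/def2-SVP. At M06-2X/def2-TZVP this step's reaction energy is -104.8 kcal/mol; at ωB97M-V/def2-TZVP it is -106.3 kcal/mol: a shift of -1.5 kcal/mol. Within the class, over 296 counted steps, the median shift is -1.4 kcal/mol, with eight of ten between -1.8 kcal/mol and -0.9 kcal/mol; this step, one of those counted, lies inside that span. On a further step of the class, take 1.4 kcal/mol off the value at M06-2X/def2-TZVP, and the result estimates that step's reaction energy at ωB97M-V/def2-TZVP; 0.5 kcal/mol is the margin, as far as that span reaches from the median; such a margin covers the move from one level to the other and says nothing of the error left at the second. For this step the rule yields -104.8 kcal/mol less 1.4 kcal/mol, that is -106.2 kcal/mol, against -106.3 kcal/mol at ωB97M-V/def2-TZVP, a gap of 0.1 kcal/mol, inside the margin; if the 1.4 kcal/mol is left out, the gap comes to 1.5 kcal/mol.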